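Which of the numbers quoted for this one saddle point is "the barrier"?

Start with the ring of six reacting atoms in which the bonds change, here in `O=[N+]([O-])/[CH:2]=[CH:1]/[CH:3]=[CH2:6].O=[N+]([O-])[C:9]#[C:5]C(F)(F)F>>O=[N+]([O-])[C@@H:2]1[CH:1]=[CH:3][CH2:6][C:9]([N+](=O)[O-])=[C:5]1C(F)(F)F`: C2, C1, C3 and C6 come from the nitro-bearing chain, C9 and C5 from the triple bond. Two bonds form, C6-C9 and C2-C5. C3-C1 rises to a double bond. C6-C3 drops to a single bond, and C1-C2 drops to a single bond. C9-C5 is drawn triple on the left and double on the right.

The step drawn here, read from left to right, is a Diels-Alder reaction with an alkyne as the dienophile.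

Three questions are open. How high does the saddle point stand above the two separated molecules? How far does that figure move when the kind of energy changes? And how far does it move when the level of theory changes while the structures stay fixed?

A figure needs a convention: unless something else is named, barriers are counted from the separated molecules and given in electronic energy, in the gas phase, at ωB97M-V/def2-TZVP//B3LYP-D3(BJ)/def2-SVP. On that convention, the step has a barrier of 14.1 kcal/mol at ωB97M-V/def2-TZVP//B3LYP-D3(BJ)/def2-SVP in the gas phase, in electronic energy, above the separated molecules.

Now walk through the kinds of energy, one at a time. Zero-point energy comes in with a barrier of 15.1 kcal/mol at ωB97M-V/def2-TZVP//B3LYP-D3(BJ)/def2-SVP in the gas phase, in electronic energy with zero-point energy, above the separated molecules. Read as a shift, at B3LYP-D3(BJ)/def2-SVP in the gas phase, electronic energy with zero-point energy in place of electronic energy moves the barrier, counted from the separated molecules, by 1.0 kcal/mol: the two values count as about the same.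

Enthalpy is the next stop, and the step has a barrier of 14.6 kcal/mol at ωB97M-V/def2-TZVP//B3LYP-D3(BJ)/def2-SVP in the gas phase, in enthalpy, above the separated molecules. As a shift, at B3LYP-D3(BJ)/def2-SVP in the gas phase, enthalpy in place of electronic energy moves the barrier, counted from the separated molecules, by 0.5 kcal/mol: the two values count as about the same.

Free energy comes after that, with a barrier of 29.0 kcal/mol at ωB97M-V/def2-TZVP//B3LYP-D3(BJ)/def2-SVP in the gas phase, in free energy (harmonic, 1 atm), above the separated molecules. Seen as a shift, at B3LYP-D3(BJ)/def2-SVP in the gas phase, free energy (harmonic, 1 atm) in place of electronic energy raises the barrier, counted from the separated molecules, by 14.9 kcal/mol.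

The low modes can be treated in another way. That treatment brings a barrier of 29.6 kcal/mol at ωB97M-V/def2-TZVP//B3LYP-D3(BJ)/def2-SVP in the gas phase, in free energy (low modes after Grimme, 1 atm), above the separated molecules. Its shift is this: at B3LYP-D3(BJ)/def2-SVP in the gas phase, free energy (low modes after Grimme, 1 atm) in place of electronic energy raises the barrier, counted from the separated molecules, by 15.5 kcal/mol.

One choice remains among the kinds of energy. The standard state of a free energy is the fixed reference concentration at which each dissolved species is taken to be present. With that reference, the harmonic treatment brings a barrier of 27.1 kcal/mol at ωB97M-V/def2-TZVP//B3LYP-D3(BJ)/def2-SVP in the gas phase, in free energy (harmonic, 1 M), above the separated molecules. Its shift is this: at B3LYP-D3(BJ)/def2-SVP in the gas phase, free energy (harmonic, 1 M) in place of electronic energy raises the barrier, counted from the separated molecules, by 13.0 kcal/mol.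

The low-mode treatment, on the same reference, brings a barrier of 27.7 kcal/mol at ωB97M-V/def2-TZVP//B3LYP-D3(BJ)/def2-SVP in the gas phase, in free energy (low modes after Grimme, 1 M), above the separated molecules. Here the shift reads differently: at B3LYP-D3(BJ)/def2-SVP in the gas phase, free energy (low modes after Grimme, 1 M) in place of electronic energy raises the barrier, counted from the separated molecules, by 13.6 kcal/mol.

Now return to bare electronic energy, hold the structures still, and change only the method of the energy calculation. Keeping the structures of the saddle point and of the minima on both sides as B3LYP-D3(BJ)/def2-SVP gave them, the barrier in electronic energy above the separated molecules in the gas phase is 8.5 kcal/mol at B3LYP-D3(BJ)/def2-SVP, 7.8 kcal/mol at B3LYP-D3(BJ)/6-31G(d), 14.2 kcal/mol at M06-2X/def2-TZVP, 14.1 kcal/mol at ωB97X-D/6-311+G(d,p) and 14.1 kcal/mol at ωB97M-V/def2-TZVP.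

Each of those values can also be set against the level that supplied the geometries. Going from B3LYP-D3(BJ)/def2-SVP to B3LYP-D3(BJ)/6-31G(d)//B3LYP-D3(BJ)/def2-SVP, in electronic energy in the gas phase, moves the barrier, counted from the separated molecules, by 0.7 kcal/mol: the two values count as about the same. Going from B3LYP-D3(BJ)/def2-SVP to M06-2X/def2-TZVP//B3LYP-D3(BJ)/def2-SVP, in electronic energy in the gas phase, raises the barrier, counted from the separated molecules, by 5.7 kcal/mol. Going from B3LYP-D3(BJ)/def2-SVP to ωB97X-D/6-311+G(d,p)//B3LYP-D3(BJ)/def2-SVP, in electronic energy in the gas phase, raises the barrier, counted from the separated molecules, by 5.6 kcal/mol.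

Where does the step lead?

The path closes with a -77.7 kcal/mol reaction energy at B3LYP-D3(BJ)/def2-SVP in the gas phase, in electronic energy, between the minima at the two ends of the path.

The step ends with a -79.5 kcal/mol reaction energy at ωB97M-V/def2-TZVP//B3LYP-D3(BJ)/def2-SVP in the gas phase, in electronic energy, between the minima at the two ends of the path.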